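Bonds to make in `C1CC1[C:2]#[N+:4][O-:8].FC(F)(F)[N:7]=[CH2:3]>>FC(F)(F)[N:7]1[C:2](C2CC2)=[N:4][O:8][CH2:3]1`: C2-N7 and O8-C3. As drawn, neither side loses a bond outright. N7-C3 drops to a single bond, and C2-N4 goes from triple to double. On the left, `[O-:8][N+:4]#[C:2]C1CC1` carries the cyclopropyl ring on C2, with a formal plus on N4 and a formal minus on O8. Its partner `[CH2:3]=[N:7]C(F)(F)F` has the trifluoromethyl group on N7 and a methylene end at C3. The product `FC(F)(F)N1CON=C1C1CC1` is neutral as drawn, with a five-membered ring that keeps both of those groups. The step drawn here, read from left to right, is a 1,3-dipolar cycloaddition of a nitrile oxide to an imine.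

The saddle point and the minima on both sides were optimised at B3LYP-D3(BJ)/def2-SVP, and every other level here is a single point on those structures. At the saddle point, the reacting atoms C2, N4, O8, C3 and N7 form a ring of five atoms. Two things are open. How high is this saddle point at each level? And what lies between the two sides of the reaction at each level?

The level is B3LYP-D3(BJ)/def2-SVP in the gas phase, the energies are given in electronic energy and a barrier is counted from the separated molecules, unless something else is named. The geometry's own level comes out with a 3.6 kcal/mol barrier above the separated molecules, in electronic energy at B3LYP-D3(BJ)/def2-SVP in the gas phase. Changing only the basis set, the calculation gives a 7.3 kcal/mol barrier above the separated molecules, in electronic energy at B3LYP-D3(BJ)/def2-TZVP//B3LYP-D3(BJ)/def2-SVP in the gas phase. Changing functional and basis set brings a 5.3 kcal/mol barrier above the separated molecules, in electronic energy at M06-2X/6-31G(d)//B3LYP-D3(BJ)/def2-SVP in the gas phase. The remaining single point has an 8.4 kcal/mol barrier above the separated molecules, in electronic energy at ωB97X-D/6-311+G(d,p)//B3LYP-D3(BJ)/def2-SVP in the gas phase.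

Now the two ends of the path, in the same order of levels. The geometry's own level has a reaction energy that comes to -41.6 kcal/mol between the separate, relaxed molecules of the two sides, in electronic energy at B3LYP-D3(BJ)/def2-SVP in the gas phase. The first single point yields a reaction energy that comes to -35.0 kcal/mol between the separate, relaxed molecules of the two sides, in electronic energy at B3LYP-D3(BJ)/def2-TZVP//B3LYP-D3(BJ)/def2-SVP in the gas phase. The second gives a reaction energy that comes to -49.9 kcal/mol between the separate, relaxed molecules of the two sides, in electronic energy at M06-2X/6-31G(d)//B3LYP-D3(BJ)/def2-SVP in the gas phase. The third has a reaction energy that comes to -42.4 kcal/mol between the separate, relaxed molecules of the two sides, in electronic energy at ωB97X-D/6-311+G(d,p)//B3LYP-D3(BJ)/def2-SVP in the gas phase.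

Next, how far does each single-point barrier stand from the geometry's own level? In electronic energy in the gas phase, the change from B3LYP-D3(BJ)/def2-SVP to B3LYP-D3(BJ)/def2-TZVP//B3LYP-D3(BJ)/def2-SVP raises the barrier, counted from the separated molecules, by 3.7 kcal/mol. For the second single point, in electronic energy in the gas phase, the change from B3LYP-D3(BJ)/def2-SVP to M06-2X/6-31G(d)//B3LYP-D3(BJ)/def2-SVP raises the barrier, counted from the separated molecules, by 1.7 kcal/mol. And for the third, in electronic energy in the gas phase, the change from B3LYP-D3(BJ)/def2-SVP to ωB97X-D/6-311+G(d,p)//B3LYP-D3(BJ)/def2-SVP raises the barrier, counted from the separated molecules, by 4.8 kcal/mol.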